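Notes to self on `F[C:4]Cl.COc1ccc([SiH3:9])cc1>>COc1ccc([SiH2:9][C@@H:4](F)Cl)cc1`. On the left, C4 is bonded to a fluorine and a chlorine and to nothing else. Si9 carries H9, two further hydrogens and a benzene ring. The methoxy group stands on the ring carbon para to silicon, so it touches none of the bonds that change. Partner A is `F[C:4]Cl`, which bears C4, and partner B is `COc1ccc([SiH3:9])cc1`, which bears H9 and Si9. On the right, C4 carries fluorine, chlorine, the former H9 and Si9, and silicon keeps its ring and its other two hydrogens.

The step drawn here, read from left to right, is an insertion of a singlet carbene into the Si-H bond of a hydrosilane.

Bookkeeping from the drawing: two bonds form, C4-Si9 and C4-H9, and one breaks, Si9-H9. Both new bonds end on C4, and H9 has to move from silicon over to that carbon. Open points to work through: is there an intermediate on the way, or does everything happen in one go? What do the three bonds look like at the saddle point? What does the climb cost, and where does the step end?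

Start with the shape of the path: along the path the bonds change in one stage. The optimised saddle point has C4-Si9 at 2.21 Å and C4-H9 at 1.83 Å and Si9-H9 at 1.56 Å at the transition state. For reference, the calculation has Si9-H9 at 1.49 Å at the reactant end of the path, along with C4-Si9 at 1.92 Å at the product end of the path and C4-H9 at 1.10 Å.

How far has each bond come? Convention for these notes: by bond order is meant the Wiberg bond order in the IAO basis, at B3LYP-D3(BJ)/def2-SVP. The saddle point has a bond order of 0.40 for C4-Si9 at the transition state, a bond order of 0.29 for C4-H9 and a bond order of 0.63 for Si9-H9. At the transition state, Si9-H9 and C4-H9 are about equally far along. On average the three forming and breaking bonds stand at 37% of their change in bond order at the transition state, with a synchronicity of 0.88 at the transition state. Where does that place the saddle point between the two ends? The transition state is early.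

Now the energies. Unless something else is named, barriers are counted from the separated molecules and given in free energy (low modes after Grimme, 1 M), in the gas phase, at ωB97M-V/def2-TZVP//B3LYP-D3(BJ)/def2-SVP. Which frontier orbital pairing between the partners has the smaller gap? The gap from the HOMO of partner B to the LUMO of partner A at B3LYP-D3(BJ)/def2-SVP, 3.3 eV, is smaller than the gap from the HOMO of partner A to the LUMO of partner B at B3LYP-D3(BJ)/def2-SVP, 7.2 eV. What does it cost to bend each partner into shape? The electronic distortion energy of partner B at B3LYP-D3(BJ)/def2-SVP in the gas phase, 5.6 kcal/mol, is larger than that of partner A, 0.3 kcal/mol. Once bent, the partners meet with an electronic interaction energy of -4.7 kcal/mol between the two distorted partners at the transition state at B3LYP-D3(BJ)/def2-SVP in the gas phase.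

How high is the barrier, and how does it vary across the functionals? In the calculation, the barrier in free energy (low modes after Grimme, 1 M) above the separated molecules in the gas phase, always with the saddle point and the minima on both sides as optimised at B3LYP-D3(BJ)/def2-SVP, comes to 13.7 kcal/mol at B3LYP-D3(BJ)/def2-SVP, 13.5 kcal/mol at B3LYP-D3(BJ)/6-31G(d), 10.8 kcal/mol at PBE0-D3(BJ)/def2-SVP, 17.0 kcal/mol at ωB97X-D/def2-TZVP and 16.2 kcal/mol at ωB97M-V/def2-TZVP. And where does the step end? The computed endpoint comes with a reaction energy of -53.0 kcal/mol in free energy (low modes after Grimme, 1 M) between the separate, relaxed molecules of the two sides at ωB97M-V/def2-TZVP//B3LYP-D3(BJ)/def2-SVP in the gas phase.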